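`Clc1cccc(-[c:7]2nc[cH:3][n:2][n:8]2)c1.c1coc([C:1]#[CH:4])n1`

Two bonds have to be made, C7-C4 and C3-C1, and two have to be broken, C7-N8 and N2-C3, in this reaction: `Clc1cccc(-[c:7]2nc[cH:3][n:2][n:8]2)c1.c1coc([C:1]#[CH:4])n1>>Clc1cccc(-[c:7]2nc[cH:3][c:1](-c3ncco3)[cH:4]2)c1.[N:2]#[N:8]`. Where do you find these atoms? In the six-membered ring of `Clc1cccc(-[c:7]2nc[cH:3][n:2][n:8]2)c1`, C7 carries the chlorophenyl group and is bonded to N8, and N8 is bonded to N2. And in the alkyne `[CH:4]#[C:1]c1ncco1`? Its triple bond runs between C1, which carries the five-membered ring, and C4, which carries the hydrogen. So C7 and C3 take up the two alkyne carbons, N8 and N2 leave as `N#N`, and a new six-membered ring stands in `Clc1cccc(-c2cc(-c3ncco3)ccn2)c1`.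

The step drawn here, read from left to right, is a Diels-Alder reaction of a triazine or pyridazine with an alkyne in which dinitrogen leaves in the same kinetic step. From the saddle point the path followed at this level leads down to the aromatic ring and dinitrogen and passes the bicyclic adduct's geometry without stopping at a minimum.

The saddle point and the minima on both sides were optimised at B3LYP-D3(BJ)/def2-SVP, and every other level you meet today is a single point on those structures. Two questions are open for you. How high is the barrier at each level? And how far apart do the numbers lie? A word on the convention: unless something else is named, an energy here is an electronic energy at B3LYP-D3(BJ)/def2-SVP in the gas phase, and a barrier is counted from the separated molecules.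

In the calculation, the geometry's own level gives a barrier in electronic energy above the separated molecules at B3LYP-D3(BJ)/def2-SVP in the gas phase that comes to 17.6 kcal/mol. Now keep the structures and go through the single points. The first of them gives a barrier in electronic energy above the separated molecules at B3LYP/6-31G(d)//B3LYP-D3(BJ)/def2-SVP in the gas phase that comes to 26.0 kcal/mol. The second brings a barrier in electronic energy above the separated molecules at B3LYP/def2-SVP//B3LYP-D3(BJ)/def2-SVP in the gas phase that comes to 27.1 kcal/mol. The third brings a barrier in electronic energy above the separated molecules at B3LYP-D3(BJ)/def2-TZVP//B3LYP-D3(BJ)/def2-SVP in the gas phase that comes to 20.8 kcal/mol. The last one brings a barrier in electronic energy above the separated molecules at PBE0-D3(BJ)/def2-SVP//B3LYP-D3(BJ)/def2-SVP in the gas phase that comes to 14.1 kcal/mol.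

What about the whole reaction, from the separated reactants to the separated products? The geometry's own level gives a -102.3 kcal/mol reaction energy in electronic energy between the separate, relaxed molecules of the two sides at B3LYP-D3(BJ)/def2-SVP in the gas phase. The single points, in the same order, begin with a -98.9 kcal/mol reaction energy in electronic energy between the separate, relaxed molecules of the two sides at B3LYP/6-31G(d)//B3LYP-D3(BJ)/def2-SVP in the gas phase. The second brings a -98.9 kcal/mol reaction energy in electronic energy between the separate, relaxed molecules of the two sides at B3LYP/def2-SVP//B3LYP-D3(BJ)/def2-SVP in the gas phase. The third brings a -101.7 kcal/mol reaction energy in electronic energy between the separate, relaxed molecules of the two sides at B3LYP-D3(BJ)/def2-TZVP//B3LYP-D3(BJ)/def2-SVP in the gas phase. The last one brings a -104.2 kcal/mol reaction energy in electronic energy between the separate, relaxed molecules of the two sides at PBE0-D3(BJ)/def2-SVP//B3LYP-D3(BJ)/def2-SVP in the gas phase.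

Back to the barrier. How far does each single point lie from the geometry's own figure? Take the levels once again in the same order. For the first single point, in electronic energy in the gas phase, the change from B3LYP-D3(BJ)/def2-SVP to B3LYP/6-31G(d)//B3LYP-D3(BJ)/def2-SVP raises the barrier, counted from the separated molecules, by 8.4 kcal/mol. For the second, in electronic energy in the gas phase, the change from B3LYP-D3(BJ)/def2-SVP to B3LYP/def2-SVP//B3LYP-D3(BJ)/def2-SVP raises the barrier, counted from the separated molecules, by 9.5 kcal/mol. For the third, in electronic energy in the gas phase, the change from B3LYP-D3(BJ)/def2-SVP to B3LYP-D3(BJ)/def2-TZVP//B3LYP-D3(BJ)/def2-SVP raises the barrier, counted from the separated molecules, by 3.2 kcal/mol. And for the last, in electronic energy in the gas phase, the change from B3LYP-D3(BJ)/def2-SVP to PBE0-D3(BJ)/def2-SVP//B3LYP-D3(BJ)/def2-SVP lowers the barrier, counted from the separated molecules, by 3.5 kcal/mol.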